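The bonds to be made and broken in `CC(=O)[C@@H:8]1[CH:9]=[CH:2][CH2:7][N:4]=[N:1]1>>CC(=O)/[CH:8]=[CH:9]/[CH:2]=[CH2:7].[N:4]#[N:1]` are these: C8-N1 and C7-N4 break, and no two separate atoms are joined. The step drawn here, read from left to right, is a retro-Diels-Alder loss of dinitrogen from a 3,6-dihydropyridazine to a diene. The reactant is a six-membered ring of C8, C9, C2, C7, N4 and N1, with double bonds at C9-C2 and N4-N1. C8 bears an acetyl group and one hydrogen and is the stereocentre of the reactant; C7 is a methylene group. N4-N1 rises to a triple bond, and N4 and N1 leave as dinitrogen. C8-C9 rises to a double bond, C2-C7 rises to a double bond, and C9-C2 drops to a single bond. The other product is an open chain from C8 to C7, its C8-C9 double bond drawn trans. One level serves throughout, B3LYP-D3(BJ)/def2-SVP, and the energies are electronic; nothing was optimised in a solvent model: the gas-phase geometries are kept, and the energy in such a model is computed on them as they are; each barrier stands above the reactant at its lowest located minimum. From the gas phase to a conductor-like polarizable continuum model of toluene this step's barrier goes from 6.6 kcal/mol to 7.1 kcal/mol, a shift of +0.5 kcal/mol with the change of medium. Taking the 345 counted steps of the class together, the barrier shifts by a median of +1.0 kcal/mol, in eight of ten steps by +0.5 kcal/mol to +1.2 kcal/mol; this step is one of the counted; it lies at the lower edge of that span. Should a further step of the class come up, the barrier in the conductor-like model of toluene is estimated as the one in the gas phase plus 1.0 kcal/mol, plus or minus 0.5 kcal/mol, the farthest that the span runs from its median; the margin takes up the spread of the shift: how near a continuum model comes to a real solvent is another matter. For the step at hand, 6.6 kcal/mol plus 1.0 kcal/mol gives 7.6 kcal/mol; computed in the conductor-like model of toluene, the barrier is 7.1 kcal/mol, and that leaves 0.5 kcal/mol, inside the margin; the barrier in the gas phase, left as it is, lies just as far from the value computed in the conductor-like model of toluene, 0.5 kcal/mol.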